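What is the barrier of this step in two kinds of calculation, does it go with its class, and what is to be allowed for on a next step of that class? In `N/[CH:8]=[C:9](\O)[CH:2]=[O:7]>>N[CH:8]1[O:7][CH:2]=[C:9]1O`, an amino group sits on C8, a hydroxyl group sits on C9, and C2, bonded to C9, is an aldehyde carbon with O7 as its oxygen. A carbon-oxygen bond forms, a carbon-carbon single bond becomes a double bond, a carbon-carbon double bond becomes a single bond and a carbon-oxygen double bond becomes a single bond: this step and the other members of its class, steps that start from one molecule, taken from a public data set and computed anew, share this pattern of bonds. Of a structure only the changing bonds, and which of them have an atom in common, decide on membership; 9 non-hydrogen atoms is the largest member's size.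

The reactant is one open-chain molecule with the carbons C8, C9 and C2 in a row, a hydrogen on C8 and a hydrogen on C2. Its two double bonds, C9-C8 and C2-O7, stand on either side of the single bond C9-C2. The new bond C8-O7 joins the amino-bearing end of the chain to the aldehyde oxygen. C9-C8 drops to a single bond, C9-C2 rises to a double bond, and C2-O7 drops to a single bond. At the saddle point C8, C9, C2 and O7 form a ring of four atoms. The product holds a new four-membered ring with O7 as its one oxygen, bonded to C8 and C2; C8 now carries the amino group and a hydrogen, while C9 with its hydroxyl group and C2 with its hydrogen share the ring's double bond.

Gas phase, electronic energies, barriers from the minimum at the reactant end of the path; the geometries come from B3LYP-D3(BJ)/def2-SVP. Between M06-2X/def2-TZVP and ωB97M-V/def2-TZVP this step's barrier moves by -2.1 kcal/mol: from 42.8 kcal/mol to 40.7 kcal/mol. For that change the class's median is -2.5 kcal/mol over 123 steps computed alike; eight of ten lie between -3.0 kcal/mol and -2.0 kcal/mol; this step lies inside that span. Take the barrier at M06-2X/def2-TZVP of a next step computed alike and add the median of its class; the barrier at ωB97M-V/def2-TZVP should lie within 0.5 kcal/mol of that: the sum lay that near in eight of ten or more of the steps counted. This step's own two misses: 2.1 kcal/mol with nothing added, 0.4 kcal/mol with the median added (40.3 kcal/mol against 40.7 kcal/mol); the second is within the allowance. This step belongs to the 123 steps counted.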